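A: Start with the ether as drawn, `Oc1ccc(/[CH:1]=[CH:8]\[CH2:7][O:4][CH:9]=[CH2:5])cc1`. The ring bearing the hydroxyl group sits on C1, across a cis double bond from C8. C8 carries the methylene C7, C7 is bonded to O4, and O4 carries the vinyl group made of C9 and C5.

B: And which atoms have to meet?

A: C5 and C1. In the whole change, `Oc1ccc(/[CH:1]=[CH:8]\[CH2:7][O:4][CH:9]=[CH2:5])cc1>>Oc1ccc([C@@H:1]([CH2:5][CH:9]=[O:4])[CH:8]=[CH2:7])cc1`, C5-C1 forms and O4-C7 breaks. C9-O4 rises to a double bond and C7-C8 rises to a double bond. C5-C9 drops to a single bond, and C8-C1 drops to a single bond. The product is the aldehyde `C=C[C@H](CC=O)c1ccc(O)cc1`.

B: Where is the fork, if the bonds are the same?

A: In the shape of the ring of six reacting atoms at the transition state. One path goes by the name chair, the other by the name boat. Both end at the same drawn product.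

B: What would one say from the structures alone?

A: The forecaster reasoned that a chair would keep the two fragments staggered, while a boat was expected to force eclipsing along the sides of the ring. The forecaster argued that the cis aryl group would have to take a pseudo-axial place in the chair. It reasoned that the boat could place that group more comfortably, so that the boat should recover part of its handicap. The forecaster thought that the flat ring could turn aside and that the eclipsing penalty would remain. The forecaster expected that the chair path would have the lower barrier, with a margin expected to be reduced.

B: State the convention, then the ranking.

A: For the energies, what follows is electronic energy at ωB97M-V/def2-TZVP on geometries from B3LYP-D3(BJ)/def2-SVP in the gas phase wherever nothing else is named, with each barrier counted from the reactant at its lowest located minimum. On the ranking, the blind forecast that the chair path would have the lower barrier holds: the barrier in electronic energy above the reactant at its lowest located minimum at ωB97M-V/def2-TZVP//B3LYP-D3(BJ)/def2-SVP in the gas phase on the boat path, 40.6 kcal/mol, is higher than that on the chair path, 36.1 kcal/mol.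

B: And the size of the gap?

A: The blind forecast of 2.0 kcal/mol for the gap by which the chair path would lie below the other, both barriers taken in electronic energy above the reactant at its lowest located minimum at ωB97M-V/def2-TZVP//B3LYP-D3(BJ)/def2-SVP in the gas phase, came out 2.5 kcal/mol too small. From the two barriers, the barrier in electronic energy above the reactant at its lowest located minimum at ωB97M-V/def2-TZVP//B3LYP-D3(BJ)/def2-SVP in the gas phase of the chair path lies 4.5 kcal/mol below that of the boat path.

B: Does the geometry's own level tell the two paths apart?

A: There, the barrier in electronic energy above the reactant at its lowest located minimum at B3LYP-D3(BJ)/def2-SVP in the gas phase on the boat path, 33.5 kcal/mol, is higher than that on the chair path, 30.4 kcal/mol.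

B: What about the product side?

A: For the two ends, the reaction energy in electronic energy between the separate, relaxed molecules of the two sides at ωB97M-V/def2-TZVP//B3LYP-D3(BJ)/def2-SVP in the gas phase on the boat path, -14.5 kcal/mol, and that on the chair path, -13.6 kcal/mol, are about the same.

B: Now the two saddle points. What do bond orders and charges mean here?

A: As to definitions, the charges are IAO charges and the bond orders are of Wiberg's kind, in the IAO basis, at B3LYP-D3(BJ)/def2-SVP. On position, the transition state is central in both paths.

B: Which of the two sigma bonds has come further?

A: In the chair, at the chair transition state, C5-C1 is less advanced than O4-C7. Likewise, at the boat transition state, O4-C7 is further along than C5-C1.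

B: What do the two share?

A: The two paths are about the same in the mean share of their change in bond order that the two forming and breaking bonds have made, the charge on O4, the charge on C7 and the charge on C1, all at the transition state.

B: And what differs?

A: One measure is how evenly the bonds change: the synchronicity at the boat transition state, 0.57, is smaller than that at the chair transition state, 0.64. At the vinyl end, the calculation has a charge of -0.33 e on C5 at the chair transition state and a charge of -0.35 e on C5 at the boat transition state.

B: The verdict, then?

A: The chair path is favoured over the boat path, of the paths computed.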